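Start with the two alkenes as drawn. In `C[C:7]([N+](=O)[O-])=[CH2:10]` the carbon C7 carries a methyl group and a nitro group, and C10 is a plain methylene end. In `C[C:7](C)=[CH2:10]` C7 carries two methyl groups, and C10 is the same methylene end. Both meet the peroxy acid `Clc1ccc([C:8](=[O:3])[O:9][OH:6])cc1`. The bonds C10-O6 and C7-O6 form, O6-O9 breaks, O6-H6 breaks and H6-O3 forms. The drawn products are the epoxide `C[C@:7]1([N+](=O)[O-])[CH2:10][O:6]1` or the epoxide `C[C:7]1(C)[CH2:10][O:6]1`, each with the acid `O=C(O)c1ccc(Cl)cc1`. The one change is the group on C7, an atom that gains a bond.

The forecaster reasoned that the barrier should depend chiefly on how electron-rich the alkene would be. The forecaster reasoned that the two methyl groups on C7 should push density into the double bond and make the approach of O6 easy. The forecaster expected the nitro group to pull density away from C7 and C10 and to leave a poor partner for an electrophilic oxygen. The forecaster judged that the methyl member would have the lower barrier, and it guessed how wide the gap would be.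

Here the level is ωB97M-V/def2-TZVP//B3LYP-D3(BJ)/def2-SVP in the gas phase, energies are told in electronic energy and a barrier is measured from the separated molecules, save where something else is named. The blind forecast that the methyl member would have the lower barrier holds: the barrier in electronic energy above the separated molecules at ωB97M-V/def2-TZVP//B3LYP-D3(BJ)/def2-SVP in the gas phase for the nitro member, 27.7 kcal/mol, is higher than that for the methyl member, 19.8 kcal/mol. On the size of the gap, the blind forecast of 9.0 kcal/mol for the gap by which the methyl member would lie below the other, both barriers taken in electronic energy above the separated molecules at ωB97M-V/def2-TZVP//B3LYP-D3(BJ)/def2-SVP in the gas phase, came out 1.1 kcal/mol too large, which counts as a hit. In the calculation itself, the barrier in electronic energy above the separated molecules at ωB97M-V/def2-TZVP//B3LYP-D3(BJ)/def2-SVP in the gas phase of the nitro member lies 7.9 kcal/mol above that of the methyl member.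

Two things are worth asking of each transition state: how far each bond has come, and what sits on the reacting atoms. By bond order is meant the Wiberg bond order in the IAO basis, by charge the IAO charge, at B3LYP-D3(BJ)/def2-SVP. Start at the atom that carries the change, with C7-O6. The two members are about the same in the share of its change in bond order that C7-O6 has made, the share of its change in bond order that H6-O3 has made, the share of its change in bond order that O6-O9 has made, the charge on C7, the charge on H6, the charge on O9 and the charge on O3, all at the transition state.

The methylene end comes next. The share of its change in bond order that C10-O6 has made at the transition state of the methyl member, 34%, is smaller than that at the transition state of the nitro member, 45%. Then the bond that the hydrogen leaves. The share of its change in bond order that O6-H6 has made at the transition state of the nitro member, 15%, is larger than that at the transition state of the methyl member, 9%. At the transition state of the nitro member, H6-O3 and O6-H6 are about equally far along.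

Now each member on its own. Within the nitro member, at the transition state of the nitro member, O6-O9 and C10-O6 are about equally far along, and O6-O9 is further along than C7-O6 at the transition state of the nitro member. Within the methyl member, C10-O6 is further along than O6-H6 at the transition state of the methyl member, and at the transition state of the methyl member, O6-H6 is less advanced than O6-O9. The transition state is early in both members. At the end of the step, the reaction energy in electronic energy between the separate, relaxed molecules of the two sides at ωB97M-V/def2-TZVP//B3LYP-D3(BJ)/def2-SVP in the gas phase for the nitro member, -50.4 kcal/mol, is higher than that for the methyl member, -52.0 kcal/mol.

Now the charges on the two atoms that meet at the methylene end. O6 carries -0.34 e on O6 at the transition state of the nitro member, against -0.36 e on O6 at the transition state of the methyl member. For the carbon, the charge on C10 at the transition state of the methyl member, -0.21 e, is more negative than that at the transition state of the nitro member, -0.15 e. And the barrier beside that charge?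

In this pair the lower barrier in electronic energy above the separated molecules at ωB97M-V/def2-TZVP//B3LYP-D3(BJ)/def2-SVP in the gas phase goes with the more negative charge on C10 at the transition state.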